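Here is today's case, and I want you to meet it as the forecaster did, with the structures alone: `C[S:4]CC1CC1.C=CC[CH2:1][Br:6]>>C=CC[CH2:1][S@+:4](C)CC1CC1.[Br-:6]`. The forecaster thought that the small methyl and cyclopropylmethyl groups on S4 would leave the sulfur lone pair open to attack.

As drawn, from left to right, this step is a bimolecular alkylation of a sulfide by an alkyl halide to a sulfonium salt. Partner A is `C[S:4]CC1CC1`, which bears S4, and partner B is `C=CC[CH2:1][Br:6]`, which bears C1 and Br6.

Read the drawing with me before we go on. S4 carries a methyl group and a cyclopropylmethyl group. The cyclopropylmethyl group holds a three-membered ring. C1 carries Br6, and one further methylene group stands between C1 and the double bond. S4-C1 forms and C1-Br6 breaks.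

What should the double bond do for the reacting carbon? The forecaster reasoned that it would stand too remote to offer any real help. And the ring? The forecaster judged it a slightly electron-releasing alkyl substituent that would add only marginally to the strength of the nucleophile.

How high should the climb be? The forecaster reasoned that a step making charges from neutral partners would gain from the surrounding medium, and that the medium would still leave a barrier to climb.

And the transition state, what should you picture there? The forecaster pictured S4 and Br6 roughly collinear at C1. It reasoned that a neutral nucleophile attacking a neutral substrate should make and break its bonds fairly synchronously. It expected C1-Br6 to be stretched and S4-C1 to be still longer than in the product. It guessed one and the same distance for both bonds. The forecaster concluded that the transition state would be central, leaning neither toward the reactant complex nor toward the finished sulfonium.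

Now the calculation, and you begin with the path as a whole. Does anything stand between the two ends? The path has a single stage.

Next comes the geometry, the part you can picture. The bond that breaks starts out, in the optimised structure, with C1-Br6 at 1.99 Å at the reactant end of the path. At the top of the path the calculation has C1-Br6 at 2.53 Å at the transition state. The forecast of 2.45 Å for C1-Br6 came out 0.08 Å too short, which counts as a hit.

Turn to the bond that forms, and take its end point as your ruler. The optimised sulfonium has S4-C1 at 1.84 Å at the product end of the path, and the computed saddle point has S4-C1 at 2.54 Å at the transition state. The forecast of 2.45 Å for S4-C1 came out 0.09 Å too short, which counts as a hit.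

How far have the two bonds come? The charges are IAO charges and the bond orders are of Wiberg's kind, in the IAO basis, at B3LYP-D3(BJ)/ma-def2-SVP (with p functions on hydrogen). The calculation arrives at an S4-C1 bond order of 0.36 at the transition state and a C1-Br6 bond order of 0.46. S4-C1 stands at 37% of its change in bond order, and C1-Br6 stands at 53% of its change in bond order. On average the two forming and breaking bonds stand at 45% of their change in bond order. The blind forecast that the transition state would be central holds: this is a central transition state.

Where does the charge go? Follow three atoms along the path. The sulfur begins with a charge of 0.02 e on S4 at the reactant end of the path and then has a charge of 0.24 e on S4 at the transition state. The carbon begins with a charge of -0.23 e on C1 at the reactant end of the path and then has a charge of -0.12 e on C1 at the transition state. The bromine begins with a charge of -0.15 e on Br6 at the reactant end of the path and then has a charge of -0.63 e on Br6 at the transition state. Now count by molecules. Partner A has given up 0.29 e of charge at the transition state, and partner B has taken up 0.29 e of charge at the transition state.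

Which pairing of frontier orbitals stands closer? The gap from the HOMO of partner A to the LUMO of partner B at B3LYP-D3(BJ)/ma-def2-SVP (with p functions on hydrogen), 5.7 eV, is smaller than the gap from the HOMO of partner B to the LUMO of partner A at B3LYP-D3(BJ)/ma-def2-SVP (with p functions on hydrogen), 7.6 eV.

Now you are ready for energies. What follows is electronic energy at ωB97M-V/def2-TZVP on geometries from B3LYP-D3(BJ)/ma-def2-SVP (with p functions on hydrogen) in a conductor-like polarizable continuum model of acetonitrile wherever nothing else is named, with each barrier counted from the complex of the two partners; the geometries were optimised in that medium too.

What does it cost each partner to take its shape at the top of the path? The electronic distortion energy of partner A at B3LYP-D3(BJ)/ma-def2-SVP (with p functions on hydrogen) in a conductor-like polarizable continuum model of acetonitrile, 0.2 kcal/mol, is smaller than that of partner B, 22.0 kcal/mol. Against that cost stands an electronic interaction energy of -11.1 kcal/mol between the two distorted partners at the transition state at B3LYP-D3(BJ)/ma-def2-SVP (with p functions on hydrogen) in a conductor-like polarizable continuum model of acetonitrile.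

And the far end of the path? The calculation arrives at a reaction energy of -11.5 kcal/mol in electronic energy between the minima at the two ends of the path at ωB97M-V/def2-TZVP//B3LYP-D3(BJ)/ma-def2-SVP (with p functions on hydrogen) in a conductor-like polarizable continuum model of acetonitrile.

That leaves the climb itself, the number you have been waiting for. The barrier in electronic energy above the complex of the two partners in a conductor-like polarizable continuum model of acetonitrile, always with the saddle point and the minima on both sides as optimised at B3LYP-D3(BJ)/ma-def2-SVP (with p functions on hydrogen), comes to 14.4 kcal/mol at B3LYP-D3(BJ)/ma-def2-SVP (with p functions on hydrogen), 14.4 kcal/mol at B3LYP-D3(BJ)/def2-TZVP, 20.2 kcal/mol at M06-2X/def2-TZVP, 21.2 kcal/mol at ωB97X-D/def2-TZVP and 20.3 kcal/mol at ωB97M-V/def2-TZVP. The blind forecast of 22.0 kcal/mol for the barrier in electronic energy above the complex of the two partners at ωB97M-V/def2-TZVP//B3LYP-D3(BJ)/ma-def2-SVP (with p functions on hydrogen) in a conductor-like polarizable continuum model of acetonitrile came out 1.7 kcal/mol too high, which counts as a hit.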